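Two bonds have to be made in `COC[N:2]=[N+:8]=[N-:5].CCC[C:1]#[N:9]>>CCC[c:1]1[n:2](COC)[n:8][n:5][n:9]1`: N2-C1 forms and N5-N9 forms. No link is cut outright. N2-N8, N8-N5 and C1-N9 all persist as links of the product ring, each drawn differently from the way it starts. N2 keeps the methoxymethyl group, C1 keeps the propyl chain, and the formal charges on N8 and N5 are gone from the product. The product ring holds C1, N2, N8, N5 and N9, which makes one carbon and four nitrogens. As drawn, from left to right, this step is a 1,3-dipolar cycloaddition of an organic azide to a cyano group. At the saddle point the reacting atoms form a ring of five atoms. How high does that saddle point stand above the starting molecules? And does the answer stay one number once the kind of energy or the level of theory is changed?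

Any figure needs its terms: unless the sentence names something else, read every energy as electronic energy at ωB97M-V/def2-TZVP on geometries from B3LYP-D3(BJ)/def2-SVP in the gas phase and every barrier as measured from the separated molecules. On that footing, the calculation gives a barrier of 25.7 kcal/mol at ωB97M-V/def2-TZVP//B3LYP-D3(BJ)/def2-SVP in the gas phase, in electronic energy, above the separated molecules. The kinds of energy can now be taken one after another. Zero-point energy is the energy of vibration that a molecule retains even at absolute zero. With this term included, the step has a barrier of 26.5 kcal/mol at ωB97M-V/def2-TZVP//B3LYP-D3(BJ)/def2-SVP in the gas phase, in electronic energy with zero-point energy, above the separated molecules. At B3LYP-D3(BJ)/def2-SVP in the gas phase, electronic energy with zero-point energy in place of electronic energy moves the barrier, counted from the separated molecules, by 0.8 kcal/mol: the two values count as about the same. Enthalpy is the next kind, with a barrier of 26.0 kcal/mol at ωB97M-V/def2-TZVP//B3LYP-D3(BJ)/def2-SVP in the gas phase, in enthalpy, above the separated molecules. At B3LYP-D3(BJ)/def2-SVP in the gas phase, enthalpy in place of electronic energy moves the barrier, counted from the separated molecules, by 0.3 kcal/mol: the two values count as about the same. Free energy comes next, in its harmonic form, with a barrier of 39.1 kcal/mol at ωB97M-V/def2-TZVP//B3LYP-D3(BJ)/def2-SVP in the gas phase, in free energy (harmonic, 1 atm), above the separated molecules. At B3LYP-D3(BJ)/def2-SVP in the gas phase, free energy (harmonic, 1 atm) in place of electronic energy raises the barrier, counted from the separated molecules, by 13.4 kcal/mol. The treatment of low modes is the next choice, and the step then has a barrier of 39.9 kcal/mol at ωB97M-V/def2-TZVP//B3LYP-D3(BJ)/def2-SVP in the gas phase, in free energy (low modes after Grimme, 1 atm), above the separated molecules. The standard state is the last choice, and it enters both treatments. The harmonic form now comes to a barrier of 37.2 kcal/mol at ωB97M-V/def2-TZVP//B3LYP-D3(BJ)/def2-SVP in the gas phase, in free energy (harmonic, 1 M), above the separated molecules. With the low modes treated as before, the step has a barrier of 38.0 kcal/mol at ωB97M-V/def2-TZVP//B3LYP-D3(BJ)/def2-SVP in the gas phase, in free energy (low modes after Grimme, 1 M), above the separated molecules.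

What do other levels of theory give on identical geometries? Side by side, one set of structures, the saddle point and the minima on both sides as optimised at B3LYP-D3(BJ)/def2-SVP, gives a barrier in electronic energy above the separated molecules in the gas phase of 19.7 kcal/mol at B3LYP-D3(BJ)/def2-SVP, 26.2 kcal/mol at M06-2X/6-311+G(d,p), 23.7 kcal/mol at M06-2X/6-31G(d), 28.1 kcal/mol at ωB97X-D/def2-TZVP and 25.7 kcal/mol at ωB97M-V/def2-TZVP. Measured against the level of the geometries, going from B3LYP-D3(BJ)/def2-SVP to M06-2X/6-31G(d)//B3LYP-D3(BJ)/def2-SVP, in electronic energy in the gas phase, raises the barrier, counted from the separated molecules, by 4.0 kcal/mol. Likewise, going from B3LYP-D3(BJ)/def2-SVP to M06-2X/6-311+G(d,p)//B3LYP-D3(BJ)/def2-SVP, in electronic energy in the gas phase, raises the barrier, counted from the separated molecules, by 6.5 kcal/mol. In the same comparison, going from B3LYP-D3(BJ)/def2-SVP to ωB97X-D/def2-TZVP//B3LYP-D3(BJ)/def2-SVP, in electronic energy in the gas phase, raises the barrier, counted from the separated molecules, by 8.4 kcal/mol.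

Beyond the saddle point lies the closed ring. The path ends with a reaction energy of -25.4 kcal/mol at B3LYP-D3(BJ)/def2-SVP in the gas phase, in electronic energy, between the minima at the two ends of the path. The step has a reaction energy of -28.1 kcal/mol at ωB97M-V/def2-TZVP//B3LYP-D3(BJ)/def2-SVP in the gas phase, in electronic energy, between the minima at the two ends of the path.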